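`C[N:2](C)Cc1cccc(Cl)c1.[CH3:5][F:4]`

Question: what is the barrier of this step, and how does the number depend on the kind of energy and the level of theory?

The nitrogen N2 carries two methyl groups and a benzyl group, and the ring of that benzyl group bears a chlorine in the meta position. The carbon C5 is a methyl carbon with three hydrogens and the fluorine F4 on it. The reaction as drawn is `C[N:2](C)Cc1cccc(Cl)c1.[CH3:5][F:4]>>C[N+:2](C)(Cc1cccc(Cl)c1)[CH3:5].[F-:4]`. The bond N2-C5 forms and the bond C5-F4 breaks, which leaves a quaternary nitrogen with a positive charge and a free fluoride anion. As drawn, from left to right, this step is a Menshutkin reaction (an amine with an alkyl halide).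

The forecaster reasoned that the leaving group would govern the barrier. It thought that the strong carbon-fluorine bond would have to stretch much before bonding to nitrogen could compensate. Fluorine was thought to hold its electrons tightly and to be reluctant to depart as an anion. The forecaster judged that the chlorine on the benzyl group would slightly reduce the availability of the lone pair on N2. It expected a barrier above that of the same displacement on a heavier halide. For the reaction energy, the forecaster reasoned that the continuum would stabilize the small fluoride anion strongly. It argued that this would not fully repay breaking the carbon-fluorine bond and separating charge. The step should therefore be uphill in electronic energy.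

Now the height of the climb. Barriers are counted from the separated molecules; the geometries were optimised in that medium too; unless something else is named they are given in electronic energy, in a conductor-like polarizable continuum model of acetonitrile, at ωB97M-V/def2-TZVP//B3LYP-D3(BJ)/ma-def2-SVP (with p functions on hydrogen). The calculation finds a barrier of 21.1 kcal/mol in electronic energy above the separated molecules at ωB97M-V/def2-TZVP//B3LYP-D3(BJ)/ma-def2-SVP (with p functions on hydrogen) in a conductor-like polarizable continuum model of acetonitrile. The blind forecast of 38.0 kcal/mol for the barrier in electronic energy above the separated molecules at ωB97M-V/def2-TZVP//B3LYP-D3(BJ)/ma-def2-SVP (with p functions on hydrogen) in a conductor-like polarizable continuum model of acetonitrile lies 16.9 kcal/mol over the calculated value.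

The kinds of energy come one at a time. Zero-point energy comes in with a barrier of 22.7 kcal/mol in electronic energy with zero-point energy above the separated molecules at ωB97M-V/def2-TZVP//B3LYP-D3(BJ)/ma-def2-SVP (with p functions on hydrogen) in a conductor-like polarizable continuum model of acetonitrile. Enthalpy brings a barrier of 22.2 kcal/mol in enthalpy above the separated molecules at ωB97M-V/def2-TZVP//B3LYP-D3(BJ)/ma-def2-SVP (with p functions on hydrogen) in a conductor-like polarizable continuum model of acetonitrile. The harmonic treatment of free energy leads to a barrier of 33.9 kcal/mol in free energy (harmonic, 1 atm) above the separated molecules at ωB97M-V/def2-TZVP//B3LYP-D3(BJ)/ma-def2-SVP (with p functions on hydrogen) in a conductor-like polarizable continuum model of acetonitrile.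

The treatment of low modes after Grimme gives each vibration an entropy between that of a harmonic oscillator and that of a free rotor, the closer to the rotor the softer the vibration, while zero-point energy and enthalpy stay harmonic. Applied to this saddle point, it yields a barrier of 34.1 kcal/mol in free energy (low modes after Grimme, 1 atm) above the separated molecules at ωB97M-V/def2-TZVP//B3LYP-D3(BJ)/ma-def2-SVP (with p functions on hydrogen) in a conductor-like polarizable continuum model of acetonitrile. The change of standard state then brings a barrier of 32.2 kcal/mol in free energy (low modes after Grimme, 1 M) above the separated molecules at ωB97M-V/def2-TZVP//B3LYP-D3(BJ)/ma-def2-SVP (with p functions on hydrogen) in a conductor-like polarizable continuum model of acetonitrile. Its harmonic counterpart is a barrier of 32.0 kcal/mol in free energy (harmonic, 1 M) above the separated molecules at ωB97M-V/def2-TZVP//B3LYP-D3(BJ)/ma-def2-SVP (with p functions on hydrogen) in a conductor-like polarizable continuum model of acetonitrile.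

The same geometries can be passed to other functionals. With the saddle point and the minima on both sides kept as optimised at B3LYP-D3(BJ)/ma-def2-SVP (with p functions on hydrogen), the barrier in electronic energy above the separated molecules in a conductor-like polarizable continuum model of acetonitrile comes to 14.5 kcal/mol at B3LYP-D3(BJ)/ma-def2-SVP (with p functions on hydrogen), 22.4 kcal/mol at M06-2X/def2-TZVP, 20.3 kcal/mol at PBE0-D3(BJ)/def2-TZVP and 21.1 kcal/mol at ωB97M-V/def2-TZVP.

Last comes where the step leads. The step has a reaction energy of -8.8 kcal/mol in electronic energy between the minima at the two ends of the path at B3LYP-D3(BJ)/ma-def2-SVP (with p functions on hydrogen) in a conductor-like polarizable continuum model of acetonitrile. The same path shows a reaction energy of 1.1 kcal/mol in electronic energy between the minima at the two ends of the path at ωB97M-V/def2-TZVP//B3LYP-D3(BJ)/ma-def2-SVP (with p functions on hydrogen) in a conductor-like polarizable continuum model of acetonitrile. The two sides have a reaction energy of 4.3 kcal/mol in electronic energy between the separate, relaxed molecules of the two sides at ωB97M-V/def2-TZVP//B3LYP-D3(BJ)/ma-def2-SVP (with p functions on hydrogen) in a conductor-like polarizable continuum model of acetonitrile. The blind forecast of 9.0 kcal/mol for the reaction energy in electronic energy between the separate, relaxed molecules of the two sides at ωB97M-V/def2-TZVP//B3LYP-D3(BJ)/ma-def2-SVP (with p functions on hydrogen) in a conductor-like polarizable continuum model of acetonitrile lies 4.7 kcal/mol over the calculated value. The def2-TZVP basis has no diffuse functions, and so puts the fluoride ion too high in energy. B3LYP-D3(BJ)/ma-def2-SVP has them, and is the better guide here: it gives this step an electronic reaction energy of -8.8 kcal/mol between the two ends of the path, which is downhill, not uphill.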